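`C[SiH:4](C)[CH2:3]/[CH:5]=[CH:7]/c1ccc(Cl)cc1`

Si4-C7 has to be made and Si4-C3 has to be broken: you can read both off the reaction as drawn, `C[SiH:4](C)[CH2:3]/[CH:5]=[CH:7]/c1ccc(Cl)cc1>>C[SiH:4](C)[C@@H:7](c1ccc(Cl)cc1)[CH:5]=[CH2:3]`.

As drawn, from left to right, this step is a 1,3-silyl shift of an allylsilane.

What does the reactant look like? Take the chain of three carbons, C3, C5 and C7. C3 is a methylene carbon that bears the silicon atom Si4. C5 bears one hydrogen and is joined by a double bond to C7, and C7 bears one hydrogen and a para-chlorophenyl ring. That double bond is drawn trans, with C3 and the ring on opposite sides of it. What sits on Si4 besides C3? Two methyl groups and one hydrogen, and all three are still there in the product. And where is the chlorine? On the ring carbon opposite the one attached to C7.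

Now, what happens to the chain? In the same step, Si4-C3 breaks and Si4-C7 forms. C5-C7 drops to a single bond, and C3-C5 rises to a double bond.

So what do you find in the product that the reactant lacks? C7 now bears Si4, C5, the ring and one hydrogen. Those are four different groups, and the product is drawn with one defined configuration at C7, whereas the reactant has no stereocentre at all. C3 is now a terminal methylene carbon, free of silicon, and it bears two hydrogens.

Both barriers are electronic energies in the gas phase, counted from the reactant at its lowest located minimum, on geometries from B3LYP-D3(BJ)/def2-SVP.

The barrier of this step: 48.2 kcal/mol at B3LYP-D3(BJ)/def2-SVP; 47.0 kcal/mol at B3LYP-D3(BJ)/def2-TZVP; the move, -1.2 kcal/mol.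

For that change the class's median is -1.3 kcal/mol over 34 steps computed alike; eight of ten lie between -1.6 kcal/mol and -1.1 kcal/mol; this step lies inside that span.

The barrier at B3LYP-D3(BJ)/def2-SVP with the class's median added came within 0.3 kcal/mol of the barrier at B3LYP-D3(BJ)/def2-TZVP in eight of ten or more of these steps: allow for as much on a next step of the class.

On this step itself 48.2 kcal/mol with the median added gives 46.9 kcal/mol, 0.1 kcal/mol from the 47.0 kcal/mol at B3LYP-D3(BJ)/def2-TZVP: within that allowance.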